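Which bonds does the step `CC(=O)/[CH:2]=[N+:9](/C)[O-:5].C[CH:3]=[S:7]>>CC(=O)[C@@H:2]1[N:9](C)[O:5][C@@H:3](C)[S:7]1` make and break, and what stands at its reacting atoms?

Two bonds form, C2-S7 and O5-C3; none breaks outright, while C2-N9 drops to a single bond and S7-C3 drops to a single bond. The step drawn here, read from left to right, is a 1,3-dipolar cycloaddition of a nitrone to a thiocarbonyl group.

On the left, the nitrone is an open chain of C2, N9 and O5. C2 carries one hydrogen and an acetyl group and is joined to N9 by a double bond. N9 bears a methyl group and O5, and has a formal positive charge; O5 is bonded to N9 alone and has a formal negative charge. In the partner, C3 carries one hydrogen and a methyl group and is joined to S7 by a double bond, and S7 has no other bond. On the right stands one neutral molecule with a ring of five atoms, running from C2 through N9, O5, C3 and S7 back to C2. N9 and O5 have no formal charge in this ring. C2 and C3 are stereocentres, each drawn with a defined configuration.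

Reaction energies are differences between the separate, relaxed molecules of the two sides; all energies are electronic energies in the gas phase; the two levels differ in how the energy is computed, not in the structures: the geometries are those of B3LYP-D3(BJ)/def2-SVP. At B3LYP-D3(BJ)/def2-SVP this step's reaction energy is -25.1 kcal/mol; at B3LYP-D3(BJ)/def2-TZVP it is -20.3 kcal/mol; the shift is +4.8 kcal/mol. For this class (48 counted steps), shifts run from +4.3 kcal/mol to +6.8 kcal/mol in eight cases of ten, with a median of +5.4 kcal/mol; among those counted, this step lies inside that span. For a further step of this class, the reaction energy at B3LYP-D3(BJ)/def2-TZVP is estimated as the one at B3LYP-D3(BJ)/def2-SVP plus 5.4 kcal/mol, usually to within 1.4 kcal/mol (how far that span reaches from its median); what the margin covers is the shift's spread among the counted steps, not the error of either level. Applied to this step, the rule turns -25.1 kcal/mol into -19.7 kcal/mol (plus 5.4 kcal/mol); the value computed at B3LYP-D3(BJ)/def2-TZVP is -20.3 kcal/mol; the difference, 0.6 kcal/mol, is inside the margin; without the median shift the two values lie 4.8 kcal/mol apart.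

How often such an estimate holds was counted on some computed cases of the class; for further cases it may hold less often.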